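`Brc1ccc([C@H]2O[C@H]2[C:2](c2ccc3c(c2)CCCC3)=[O:5])cc1.[RuH2:1]<-1<-2(<-[C-]#[O+])<-[P](C)(C)CC[NH:6]1CC[P]2(C)C`

Next to the ruthenium I find two hydrides, and H1 is one of them. The other has no label and stays on Ru1 in the drawing. This is the step I have to read: `Brc1ccc([C@H]2O[C@H]2[C:2](c2ccc3c(c2)CCCC3)=[O:5])cc1.[RuH2:1]<-1<-2(<-[C-]#[O+])<-[P](C)(C)CC[NH:6]1CC[P]2(C)C>>Brc1ccc([C@H]2O[C@H]2[C@@H:2](c2ccc3c(c2)CCCC3)[O-:5])cc1.[RuH+:1]<-1<-2(<-[P](CC[NH:6]2CC[P]1(C)C)(C)C)<-[C-]#[O+]`. The ligands on Ru1 at the start include carbon monoxide and an amine pincer with two dimethylphosphino arms. The amine nitrogen of that pincer is N6, and it carries H6. Ethylene bridges tie each phosphorus to N6. The neural network potential OrbMol v2 supplied both geometries and energies. Now the partner. It is a ketone, with C2 as the carbonyl carbon and O5 as its oxygen. C2 carries a tetrahydronaphthyl group and an epoxide ring. The epoxide carries a para-bromophenyl group on its other carbon. Both epoxide carbons are stereocentres. What happens here is the shift of a hydride from a pincer complex of ruthenium to a carbonyl group, as far as the ion pair. As the drawing has it, C2-H1 forms, and Ru1-H1 breaks. In the final drawing O5 carries a negative charge, and Ru1 a positive one.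

I ask what the drawing leaves open. Do the two molecules begin apart, or together? The two drawn molecules form a single complex at the start. What becomes of O5 and H6? The step ends at an ion pair, in which O5 is held by H6 on N6. Does H1 leave the metal entirely? The drawing omits it, but at the end H1 is still held by Ru1 as well.

Now the shape, point by point. What can I say of the two ends? No bond lengths are given for the start and the end, as too few were checked. I go to the top of the path. Where is H1 there? C2-H1 is 1.61 Å at the saddle point, and Ru1-H1 is 1.75 Å at the transition state. The angle Ru1-H1-C2 is 146° in the transition state. What is H6 doing meanwhile? N6-H6 is 1.03 Å at the transition state, and O5···H6 is 1.84 Å at the transition state. The angle N6-H6-O5 measures 147° in the transition state. And the carbonyl group, and the pincer? O5-C2 comes to 1.26 Å in the transition structure. At the saddle point Ru1-N6 is 2.19 Å.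

I turn to the energies last. OrbMol v2 aims to copy ωB97M-V/def2-TZVPD; a small network taught at that level on similar steps corrected its electronic energies. How steep is the way up, and where does the path end? The scale is gas-phase electronic energy, from the starting minimum. The path takes a climb of 3.6 kcal/mol to the saddle point. The barrier is counted from one arrangement and conformer of the partners, and a lower one may exist. Counted from the start, the final form is 1.3 kcal/mol lower. The final form then faces an activation barrier of 4.9 kcal/mol for the way back. I write one last note to myself: zero-point energy is not part of the electronic energies, and a hydrogen moves in this step.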